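Start with what sits on the reacting atoms. In `C/[CH:1]=[CH:9]/[CH:6]=[CH:4]/C` the end carbons C1 and C4 each carry a methyl group, with C9 and C6 between them. In `CC(=O)[C:3]#[C:5]C(F)(F)F` the two alkyne carbons both carry a group: C3 bears the acetyl group and C5 bears the trifluoromethyl group. The reaction as drawn is `C/[CH:1]=[CH:9]/[CH:6]=[CH:4]/C.CC(=O)[C:3]#[C:5]C(F)(F)F>>CC(=O)[C:3]1=[C:5](C(F)(F)F)[C@H:4](C)[CH:6]=[CH:9][C@@H:1]1C`.

As drawn, from left to right, this step is a Diels-Alder reaction with an alkyne as the dienophile. Turning an acyl group about its bond to the alkyne carbon can give more than one saddle point, and only one of them is given here, so its barrier is not shown to be the lowest; in a check of twelve reactions of ester and ketone alkynes (b3lyp-d3bj with def2-svp, three starts each, one group turned) two or three were found, the next about as high as the lowest on ten.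

Reading the drawing, two bonds form: C1-C3 and C4-C5. C9-C6 rises to a double bond. C1-C9 drops to a single bond, and C6-C4 drops to a single bond. C3-C5 drops to a double bond. The product carries a six-membered ring.

How hard should that be? The forecaster reasoned that the ketone and the trifluoromethyl group pull electron density out of the triple bond, which should lower its empty orbital. The forecaster reasoned that the two methyl groups should raise the filled orbital of the diene and narrow the orbital gap. Against that, it reasoned that the methyl groups on C1 and C4 and the turn of the diene into its s-cis shape would cost something. The forecaster thought an alkyne would be slightly less reactive than a comparable alkene.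

For the overall energy, the forecaster reasoned that turning two pi bonds into two sigma bonds should be strongly downhill. It argued that an alkyne should give a larger driving force than an alkene because of its weaker second pi component and the conjugated double bond that the product would keep. It expected eclipsing around the ring methyls to trim the gain slightly.

To put numbers on the step, here the level is ωB97M-V/def2-TZVP//B3LYP-D3(BJ)/def2-SVP in the gas phase, energies are told in electronic energy and a barrier is measured from the separated molecules, save where something else is named. The calculation gives a 13.2 kcal/mol barrier at ωB97M-V/def2-TZVP//B3LYP-D3(BJ)/def2-SVP in the gas phase, in electronic energy, above the separated molecules. The blind forecast of 15.0 kcal/mol for the barrier in electronic energy above the separated molecules at ωB97M-V/def2-TZVP//B3LYP-D3(BJ)/def2-SVP in the gas phase proved 1.8 kcal/mol too high, which counts as a hit.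

That figure starts from the two molecules apart, but the path itself begins at a minimum where the partners already sit together. Starting there, the same saddle point stands at a 17.0 kcal/mol barrier at ωB97M-V/def2-TZVP//B3LYP-D3(BJ)/def2-SVP in the gas phase, in electronic energy, above the complex of the two partners. Counted from the complex of the two partners the barrier in electronic energy at B3LYP-D3(BJ)/def2-SVP in the gas phase is 6.2 kcal/mol higher than counted from the separated molecules. One caution: in a basis of this size each partner borrows the other's basis functions once the two are close, which lowers the complex and the transition state by a few kcal/mol against the separated molecules (basis-set superposition).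

Now keep the geometries and change the method. On the geometries optimised at B3LYP-D3(BJ)/def2-SVP, the saddle point's and those of the minima on both sides, the barrier in electronic energy above the separated molecules in the gas phase comes to 5.7 kcal/mol at B3LYP-D3(BJ)/def2-SVP, 9.9 kcal/mol at M06-2X/6-311+G(d,p), 12.0 kcal/mol at ωB97X-D/6-311+G(d,p), 14.8 kcal/mol at ωB97X-D/def2-TZVP and 13.2 kcal/mol at ωB97M-V/def2-TZVP. What I want next is the shift away from the method that produced those geometries. Set against B3LYP-D3(BJ)/def2-SVP, M06-2X/6-311+G(d,p)//B3LYP-D3(BJ)/def2-SVP raises the barrier, counted from the separated molecules, by 4.2 kcal/mol; both barriers are in electronic energy in the gas phase. Next, set against B3LYP-D3(BJ)/def2-SVP, ωB97X-D/6-311+G(d,p)//B3LYP-D3(BJ)/def2-SVP raises the barrier, counted from the separated molecules, by 6.3 kcal/mol; both barriers are in electronic energy in the gas phase. Then, set against B3LYP-D3(BJ)/def2-SVP, ωB97X-D/def2-TZVP//B3LYP-D3(BJ)/def2-SVP raises the barrier, counted from the separated molecules, by 9.1 kcal/mol; both barriers are in electronic energy in the gas phase.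

The last thing to vary is what surrounds the molecules. Going from the gas phase to a conductor-like polarizable continuum model of acetonitrile at B3LYP-D3(BJ)/def2-SVP, in electronic energy, moves the barrier, counted from the separated molecules, by 0.2 kcal/mol: the two values count as about the same. Likewise, going from the gas phase to the SMD (solvation model based on density) continuum model of acetonitrile at B3LYP-D3(BJ)/def2-SVP, in electronic energy, moves the barrier, counted from the separated molecules, by 0.7 kcal/mol: the two values count as about the same. Two more shifts complete the set. Going from the gas phase to a conductor-like polarizable continuum model of toluene at B3LYP-D3(BJ)/def2-SVP, in electronic energy, moves the barrier, counted from the separated molecules, by 0.1 kcal/mol: the two values count as about the same. Then, going from the gas phase to the SMD (solvation model based on density) continuum model of toluene at B3LYP-D3(BJ)/def2-SVP, in electronic energy, raises the barrier, counted from the separated molecules, by 1.2 kcal/mol.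

That leaves where the step leads. The step comes out with a -61.2 kcal/mol reaction energy at B3LYP-D3(BJ)/def2-SVP in the gas phase, in electronic energy, between the minima at the two ends of the path. The path closes with a -63.4 kcal/mol reaction energy at ωB97M-V/def2-TZVP//B3LYP-D3(BJ)/def2-SVP in the gas phase, in electronic energy, between the minima at the two ends of the path. The full step has a -67.1 kcal/mol reaction energy at ωB97M-V/def2-TZVP//B3LYP-D3(BJ)/def2-SVP in the gas phase, in electronic energy, between the separate, relaxed molecules of the two sides. The blind forecast of -48.0 kcal/mol for the reaction energy in electronic energy between the separate, relaxed molecules of the two sides at ωB97M-V/def2-TZVP//B3LYP-D3(BJ)/def2-SVP in the gas phase proved 19.1 kcal/mol too high.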